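What can be read off the drawing before anything is computed? The methylthio member runs as `C[C:6]#[N+:1][CH2-:3].CS[C:9]#[CH:7]>>CS[C:9]1=[CH:7][C:6](C)=[N:1][CH2:3]1`. The 4-fluorophenyl member keeps the partner `[CH2-:3][N+:1]#[C:6]C`, takes `[CH:7]#[C:9]c1ccc(F)cc1` in place of the other one and ends as `C[C:6]1=[N:1][CH2:3][C:9](c2ccc(F)cc2)=[CH:7]1`. Two bonds form, C6-C7 and C3-C9. Each product is drawn with a ring of five atoms. C3 is a methylene end and C6 carries a methyl group. The one group that differs stands on C9, an atom that gains a bond, and C7 beside it carries a hydrogen.

What would one expect from these structures? The forecaster pictured the reacting dipole as strongly electron-rich. It reasoned that the barrier would hang on how low the empty orbital of the alkyne lay. It argued that an aryl ring conjugated with the triple bond would lower that orbital and spread the developing charge. It thought that the lone pair on sulfur would raise the orbital and work against the dipole. The forecaster expected the 4-fluorophenyl member to have the lower barrier, and it guessed a definite gap between the two.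

Unless something else is named, barriers are counted from the separated molecules and given in electronic energy, in the gas phase, at ωB97M-V/def2-TZVP//B3LYP-D3(BJ)/def2-SVP. On the direction of the effect, the blind forecast that the 4-fluorophenyl member would have the lower barrier does not hold: the barrier in electronic energy above the separated molecules at ωB97M-V/def2-TZVP//B3LYP-D3(BJ)/def2-SVP in the gas phase for the 4-fluorophenyl member, 8.1 kcal/mol, is higher than that for the methylthio member, 4.8 kcal/mol. The blind forecast of 3.0 kcal/mol for the gap by which the 4-fluorophenyl member would lie below the other, both barriers taken in electronic energy above the separated molecules at ωB97M-V/def2-TZVP//B3LYP-D3(BJ)/def2-SVP in the gas phase, came out 6.3 kcal/mol too large. Side by side, the barrier in electronic energy above the separated molecules at ωB97M-V/def2-TZVP//B3LYP-D3(BJ)/def2-SVP in the gas phase of the 4-fluorophenyl member lies 3.3 kcal/mol above that of the methylthio member.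

A barrier is one number, though. What do the two saddle points look like? For all that comes next, charges are IAO charges and bond orders are Wiberg bond orders in the IAO basis, at B3LYP-D3(BJ)/def2-SVP. The changed group stands on C9. How long is the bond forming at that atom? C3-C9 at the transition state of the 4-fluorophenyl member, 2.64 Å, is shorter than that bond at the transition state of the methylthio member, 2.68 Å. And the bond forming at C7? C6-C7 at the transition state of the 4-fluorophenyl member, 2.35 Å, is shorter than that bond at the transition state of the methylthio member, 2.39 Å. How do the two distances stand within each member? C6-C7 at the transition state of the methylthio member, 2.39 Å, is shorter than C3-C9, 2.68 Å, and C3-C9 at the transition state of the 4-fluorophenyl member, 2.64 Å, is longer than C6-C7, 2.35 Å. Where on the path do the saddle points sit? The transition state is early in both members.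

What charge sits on the reacting atoms? At C9, the atom that carries the change, the charge on C9 at the transition state of the 4-fluorophenyl member, -0.07 e, is more positive than that at the transition state of the methylthio member, -0.25 e. At C7, the charge on C7 at the transition state of the 4-fluorophenyl member, -0.23 e, is more positive than that at the transition state of the methylthio member, -0.26 e. For the other two reacting atoms, the two members are about the same in the charge on C6 and the charge on C3, all at the transition state.

Where does the step end? The reaction energy in electronic energy between the separate, relaxed molecules of the two sides at ωB97M-V/def2-TZVP//B3LYP-D3(BJ)/def2-SVP in the gas phase for the methylthio member, -100.2 kcal/mol, is lower than that for the 4-fluorophenyl member, -97.5 kcal/mol.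

One question remains: what does the level used for the geometries give? The barrier in electronic energy above the separated molecules at B3LYP-D3(BJ)/def2-SVP in the gas phase for the 4-fluorophenyl member, 4.8 kcal/mol, is higher than that for the methylthio member, 1.9 kcal/mol.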